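Bonds to make and break, in `[c:6]1([O-:8])c(/c(c1-c1cccc(c1)OC)=N\C(CC)(C)C)=O.[CH3:2][Cl:3]>>c1(=O)[c:6](c(/c1=N/C(C)(CC)C)-c1cc(OC)ccc1)[O:8][CH3:2].[Cl-:3]`: O8-C2 forms and C2-Cl3 breaks. The step is a displacement of halide from an alkyl halide by an enolate oxygen. I read the charges off the drawing. The substrate holds a four-membered ring. O8 stands on C6 and carries the negative charge in the substrate. The chloride carries it in the products. C2 is the methyl carbon of the chloromethane, and it changes partners. That much is plain from the structures. The energy is open. The barrier of one saddle point can be quoted as several numbers. Which kind of energy do I quote? From which zero do I count? I fix the convention now: the measure is gas-phase electronic energy, from the separated molecules, if nothing else is said. Behind structures and energies stands the neural network potential OrbMol v2. I write down the bare electronic figure: this step has a barrier of 16.2 kcal/mol above the isolated molecules, in electronic energy. One initial conformer stands behind the barrier.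

Now I change the kind of energy, from electronic to free energy. Treating low modes after Grimme means giving each vibration an entropy between that of a harmonic oscillator and that of a free rotor, closer to the rotor the softer the vibration, while zero-point energy and enthalpy stay harmonic. Free energy (low modes treated after Grimme, at 298 K and 1 atm) instead of electronic energy raises the barrier from the separate molecules by 12.8 kcal/mol. The step then has a barrier of 29.0 kcal/mol above the isolated molecules, in free energy.

Now the zero. Two partners give me two choices. I can count from the substrate and the chloromethane apart, or from the pair of them held as one unit. I take the pair. In electronic energy the saddle point has a barrier of 23.9 kcal/mol above the complex of both partners, in electronic energy. The electronic barrier is 7.7 kcal/mol higher from the two partners' complex than from the isolated molecules. In free energy the saddle point has a barrier of 26.2 kcal/mol above the partners' complex, in free energy. The potential mimics ωB97M-V in def2-TZVPD.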